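`[BH3-:4][NH3+:6].FC(F)[C:2](c1cccc(Cl)c1)=[O:5]`

The bonds to be made and broken run between the hydrogens H6 and H4 and the atoms B4, N6, C2 and O5 of this reaction: `[BH3-:4][NH3+:6].FC(F)[C:2](c1cccc(Cl)c1)=[O:5]>>[BH2:4][NH2:6].FC(F)[C@H:2](c1cccc(Cl)c1)[OH:5]`. The step drawn here, read from left to right, is a transfer of two hydrogens from an amine borane to a carbonyl group. On the left stands the amine borane `[BH3-:4][NH3+:6]`, drawn with a formal negative charge on B4 and a formal positive charge on N6; B4 carries three hydrogens, H4 among them, and N6 carries three, H6 among them. Beside it stands the ketone `[O:5]=[C:2](c1cccc(Cl)c1)C(F)F`, whose carbonyl carbon C2 is double-bonded to O5 and bears a difluoromethyl group and a phenyl ring with a chlorine atom meta to C2. Two bonds form, H6-O5 and H4-C2, and two break, H6-N6 and B4-H4. C2-O5 drops to a single bond. On the right, one product is `[BH2:4][NH2:6]`, drawn without formal charges, with two hydrogens on B4 and two on N6. The other product is the alcohol `[OH:5][C@@H:2](c1cccc(Cl)c1)C(F)F`: O5 is a hydroxyl oxygen bearing the former H6, and C2 carries four different substituents, the former H4, O5, the difluoromethyl group and the chlorophenyl ring, which makes it a stereocentre drawn with one configuration. Electronic energies in the gas phase are used throughout; one set of geometries, optimised at B3LYP-D3(BJ)/def2-SVP, serves both levels; by reaction energy is meant the difference between the separate, relaxed molecules of the two sides. From M06-2X/def2-TZVP to ωB97M-V/def2-TZVP this step's reaction energy goes from -28.5 kcal/mol to -26.1 kcal/mol: the reaction energy shifts by +2.4 kcal/mol. Within the class, over 296 counted steps, shifts run from +2.0 kcal/mol to +2.7 kcal/mol in eight cases of ten, with a median of +2.3 kcal/mol; this step, one of those counted, lies inside that span. With a further step of this class in hand, the estimate of the reaction energy at ωB97M-V/def2-TZVP is the value at M06-2X/def2-TZVP plus 2.3 kcal/mol, with a margin of 0.4 kcal/mol, as far as that span reaches from the median; the margin tells how well the one level can stand in for the other in this class, not how accurate either is. On this step: -28.5 kcal/mol plus 2.3 kcal/mol gives -26.2 kcal/mol; at ωB97M-V/def2-TZVP the calculation gives -26.1 kcal/mol; 0.1 kcal/mol apart, inside the margin.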